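`CC(C)(C)[C+]([CH:6]=[CH2:8])[CH:2]=[CH2:4]>>CC(C)(C)C1=[CH:2][CH2:4][CH2:8][CH+:6]1`

`F[C+]([CH:6]=[CH2:8])[CH:2]=[CH2:4]>>FC1=[CH:2][CH2:4][CH2:8][CH+:6]1`

Each of the two reactions drawn here, read from left to right, is a 4 pi electrocyclic ring closure of a pentadienyl cation.

One change between the two structures: the tert-butyl member has a tert-butyl group on the central cationic carbon, and the fluoro member has a fluorine atom on that same carbon. The rest of the drawing is shared. Each reactant is an open chain of five carbons with the formal charge on the unlabelled central carbon and a vinyl arm on each side of it: C2 and C4 in one arm, C6 and C8 in the other. C4 and C8 are the methylene ends. C8-C4 forms and closes the ring, and no bond breaks outright. C8-C6 drops to a single bond. C2-C4 drops to a single bond. The changed group sits further off: its carbon is bonded to C2 and C6, and these stand between it and C4 and C8. Each product is a five-membered ring cation with a double bond from the group's carbon to C2 and the formal charge on C6.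

Both kinds of energy are asked on one set of geometries, optimised at B3LYP-D3(BJ)/def2-SVP, with the harmonic frequencies from there; the level B3LYP-D3(BJ)/def2-SVP and the gas phase hold for every barrier here; the two barriers have one kind of zero: the reactant at its lowest located minimum; a gap is called only where it is larger than 1.0 kcal/mol; the zero-point-corrected energy is the electronic energy plus the zero-point energy of the harmonic vibrations.

In electronic energy the calculation gives 7.8 kcal/mol for the tert-butyl member and 18.7 kcal/mol for the fluoro member: the two lie 10.9 kcal/mol apart, and the tert-butyl member has the lower barrier.

In the zero-point-corrected energy one finds a barrier of 7.3 kcal/mol for the tert-butyl member and of 18.0 kcal/mol for the fluoro member: the two lie 10.7 kcal/mol apart, and the tert-butyl member has the lower barrier.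

The barriers move by -0.5 kcal/mol for the tert-butyl member and by -0.7 kcal/mol for the fluoro member between electronic energy and the zero-point-corrected energy; the fluoro member's barrier less the tert-butyl member's makes a gap of +10.9 kcal/mol before the change and of +10.7 kcal/mol after, a move of 0.2 kcal/mol.

For the 44 pairs counted in this class, which 31 reactions make up, 0.6 kcal/mol is the median size of a barrier's move and 0.1 kcal/mol that of a gap's; eight of ten gaps move by 0.3 kcal/mol or less; the order that is called in electronic energy, in 39 pairs, stands in the zero-point-corrected energy in 39, is turned round in none and is too close to call in none; this pair is among those counted.

With a further pair of the class in view, carry the gap over from electronic energy to the zero-point-corrected energy unchanged and allow 0.3 kcal/mol, which covers eight cases of ten; the barriers themselves move at least twice as far: 0.6 kcal/mol in the median against 0.1 kcal/mol; these numbers leave aside how near the harmonic treatment comes to the truth.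

For this pair the gap's move is 0.2 kcal/mol: within the 0.3 kcal/mol of eight in ten; the tert-butyl member has the lower barrier in electronic energy and in the zero-point-corrected energy alike: the order holds.

How often such an estimate holds was counted on some computed cases of the class; for further cases it may hold less often.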